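Question: for the step `C/[N:4]=[CH:1]\[C:5](=[O:7])[NH:9]C>>C[N:4]([CH:1]=[C:5]=[O:7])[NH:9]C`, how high is the barrier, how long are the two changing sigma bonds at the saddle point, and where on the path does that saddle point lie?

The forecaster could see the two drawn structures, the list of bonds that change, and the method and medium to be used. No energy, no distance and no bond order of the calculation was open to it. What anyone can read off the drawings is this. In the reactant `C/[N:4]=[CH:1]\[C:5](=[O:7])[NH:9]C` the amide nitrogen N9 is bonded to the carbonyl carbon C5, which carries O7 and is joined through C1 to the imine nitrogen N4. In the product `C[NH:9][N:4](C)[CH:1]=[C:5]=[O:7]` N9 stands on N4, and the atoms C1, C5 and O7 make up a ketene unit. The bond N9-C5 breaks and the bond N9-N4 forms. N9, C5, C1 and N4 are the four atoms that make up a ring at the transition state, while O7 stays outside that ring.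

From these structures the forecaster reasoned that the migrating nitrogen would have to bridge C5 and N4 across C1 in an awkward four-membered arrangement. It reasoned further that the orbital topology of such a thermal shift should be unfavourable. The forecaster argued that the conjugation of N9 with the carbonyl group would be given up on the way, and that the two methyl groups could do nothing to make up for that. For all this the forecaster expected a barrier of the kind it thought typical of forbidden four-centre shifts. The forecaster thought that the nitrogen-nitrogen bond of the product should be weaker than the carbon-nitrogen bond it replaces, and that the ketene should be a reactive cumulene. The forecaster inferred that the saddle point would be late. At that point it pictured the old bond of N9 to C5 as stretched to the larger of its two guessed distances, and it expected the new bond to N4 to stand at a somewhat smaller one.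

Now the calculation, beginning with the geometry. The new bond ends with an N9-N4 distance of 1.41 Å at the product end of the path. On the way there the optimised saddle point has an N9-N4 distance of 1.87 Å at the transition state. For this distance, the forecast of 1.90 Å for N9-N4 was 0.03 Å too long, which counts as a hit. The bond that has to go starts with an N9-C5 distance of 1.36 Å at the reactant end of the path. At the top of the path the computed structure shows an N9-C5 distance of 1.58 Å at the transition state. The forecast of 2.05 Å for N9-C5 was 0.47 Å too long.

Distances alone leave open how far each bond has changed, and for that a convention is needed: by bond order is meant the Wiberg bond order in the IAO basis, by charge the IAO charge, at B3LYP-D3(BJ)/def2-SVP. The saddle point then carries an N9-N4 bond order of 0.58 at the transition state and an N9-C5 bond order of 0.79. Set against the two ends of the path, N9-N4 has covered 57% of the way to its product bond order, and N9-C5 has covered 36% of the way to its product bond order. For the pair as a whole, the two forming and breaking bonds have made 47% of their change in bond order on average. On where the saddle point lies, the blind forecast that the transition state would be late does not hold: the saddle point is central.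

The remaining three bonds change only in order. In the calculation they come with a C5-C1 bond order of 1.34 at the transition state, a C5-O7 bond order of 1.71 and a C1-N4 bond order of 1.23.

What is left is the height of the climb, and here the convention for energies has to be fixed: unless something else is named, an energy here is an electronic energy at ωB97M-V/def2-TZVP on geometries from B3LYP-D3(BJ)/def2-SVP in the gas phase, and a barrier is counted from the minimum at the reactant end of the path. The reaction comes out with a reaction energy of 46.3 kcal/mol in electronic energy between the minima at the two ends of the path at ωB97M-V/def2-TZVP//B3LYP-D3(BJ)/def2-SVP in the gas phase. The transition state itself stands for an 82.7 kcal/mol barrier in electronic energy above the minimum at the reactant end of the path at ωB97M-V/def2-TZVP//B3LYP-D3(BJ)/def2-SVP in the gas phase. As to that height, the blind forecast of 58.0 kcal/mol for the barrier in electronic energy above the minimum at the reactant end of the path at ωB97M-V/def2-TZVP//B3LYP-D3(BJ)/def2-SVP in the gas phase was 24.7 kcal/mol too low.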